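`C[c:5]1c(Oc2ncc(Br)cn2)cc[c:7](NC(=O)NC(=O)c2ccccc2)[cH:4]1.[CH3:9]`

The question is what exchanging the methyl radical `[CH3:9]` for the trifluoromethyl radical `F[C](F)F` does to the addition of the radical at ring carbon C4 of the substrate `C[c:5]1c(Oc2ncc(Br)cn2)cc[c:7](NC(=O)NC(=O)c2ccccc2)[cH:4]1`. The numbers come from OrbMol v2, a neural network potential.

In the substrate, C4 carries a hydrogen and stands between two substituted ring carbons: C5 bears a methyl group, and C7 bears the nitrogen of the urea chain with its benzoyl group. The ring carbon beyond C5 bears the oxygen that links the bromopyrimidine ring. The radical carbon is C9, and the step as drawn for the methyl radical is `C[c:5]1c(Oc2ncc(Br)cn2)cc[c:7](NC(=O)NC(=O)c2ccccc2)[cH:4]1.[CH3:9]>>C[C:5]1C(Oc2ncc(Br)cn2)=CC=[C:7](NC(=O)NC(=O)c2ccccc2)[C@@H:4]1[CH3:9]`. C4-C9 forms, C4 keeps its hydrogen, and C5-C4 and C4-C7 each drop to a single bond; in the product, C5 carries the unpaired electron. The trifluoromethyl radical adds at the same ring atom, as drawn in `C[c:5]1c(Oc2ncc(Br)cn2)cc[c:7](NC(=O)NC(=O)c2ccccc2)[cH:4]1.F[C:9](F)F>>C[C:5]1C(Oc2ncc(Br)cn2)=CC=[C:7](NC(=O)NC(=O)c2ccccc2)[C@@H:4]1[C:9](F)(F)F`. The exchange sits on C9 alone: three hydrogens there in the methyl radical, three fluorines in the trifluoromethyl radical. C4, C5 and C7 belong to the same substrate in both members.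

What does the exchange on C9 do to the barrier? The measure is electronic energy in the gas phase, the zero the separated molecules, save where noted. In the calculation, going from the trifluoromethyl radical member to the methyl radical member raises the barrier by 7.5 kcal/mol, from -0.8 kcal/mol to 6.7 kcal/mol. Each barrier comes from one starting conformer only. A class correction from DFT has the separated reactants raised by four tenths of a kcal/mol.

C4-C9 is the one forming bond, and C9 is the atom that carries the exchange. How long is this bond at each transition state? In the optimised structures, C4-C9 at the transition state of the trifluoromethyl radical member, 2.23 Å, is longer than that bond at the transition state of the methyl radical member, 2.19 Å.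

Now the products, with the new bond present in both members: how do the two reaction energies compare? Here, the reaction energy between the separate, relaxed molecules of the two sides for the methyl radical member, -18.6 kcal/mol, is higher than that for the trifluoromethyl radical member, -26.1 kcal/mol. The potential learned from ωB97M-V/def2-TZVPD.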